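The reactant end of the path holds `CO[B:7]([CH2:1][C:4](=[O:8])c1ccccc1F)OC`. Boron B7 carries two methoxy groups and a single bond to the methylene carbon C1. C1 is bonded to the carbonyl carbon C4, and C4 carries the carbonyl oxygen O8 as well as a phenyl ring with a fluorine on the ring carbon next to the point of attachment. The atoms B7, C1, C4 and O8 form an open chain: O8 stands two bonds from C1 and three bonds from B7.

The step is drawn as `CO[B:7](OC)[CH2:1][C:4](c1ccccc1F)=[O:8]>>CO[B:7](OC)[O:8][C:4](c1ccccc1F)=[CH2:1]`. As drawn, from left to right, this step is a 1,3-shift of boron from carbon to oxygen in an alpha-boryl ketone. On the right-hand side B7 is bonded to O8, and C1 is a terminal methylene group on C4. B7-O8 forms and B7-C1 breaks. In the drawing, C1-C4 rises to a double bond and C4-O8 drops to a single bond. The two methoxy groups stay on B7, so the count of boron-oxygen bonds goes from two to three. The fluorophenyl ring stays on C4, and C1 carries two hydrogens on both sides of the drawing.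

The drawing alone gives neither the height of the path nor the place of its saddle point; these come from the calculation. The level is B3LYP-D3(BJ)/def2-SVP in the gas phase and the energies are given in electronic energy, unless something else is named; a barrier is counted from the minimum at the reactant end of the path. The charges are IAO charges and the bond orders are of Wiberg's kind, in the IAO basis.

The atoms to look at are B7 and its two partners, O8 and C1. For these two bonds, 3% into the stretch of the path in which the bonds change, the electronic energy at B3LYP-D3(BJ)/def2-SVP in the gas phase stands at 7.9 kcal/mol above the minimum at the reactant end of the path; B7-O8 is 2.29 Å long (bond order 0.09), B7-C1 is 1.61 Å long (0.90).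

Where does the transition state lie? The transition state lies at 53% of the stretch of the path in which the bonds change.

How high is the barrier at that saddle point? The path shows a barrier in electronic energy above the minimum at the reactant end of the path at B3LYP-D3(BJ)/def2-SVP in the gas phase that comes to 25.4 kcal/mol. Right beside it stands a barrier in electronic energy above the minimum at the reactant end of the path at ωB97M-V/def2-TZVP//B3LYP-D3(BJ)/def2-SVP in the gas phase that comes to 23.8 kcal/mol.

How far have the two bonds that form and break changed at the transition state? The two forming and breaking bonds have made 51% of their change in bond order at the transition state, on average: by that measure (under 40% early, over 60% late) it is central; where it lies on the way, in per cent of the stretch, is another measure. The path has a single stage.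

Attention now returns to B7, with O8 on one side and C1 on the other. For this pair of bonds, 53% into the stretch of the path in which the bonds change, the electronic energy at B3LYP-D3(BJ)/def2-SVP in the gas phase stands at 25.4 kcal/mol above the minimum at the reactant end of the path; B7-O8 is 1.60 Å long (bond order 0.62), B7-C1 is 1.86 Å long (0.54). At 53% of that stretch the path is not yet at its end: the energy there lies 34.8 kcal/mol above the minimum at the product end of the path. The calculation gives a reaction energy of -9.4 kcal/mol in electronic energy between the minima at the two ends of the path at B3LYP-D3(BJ)/def2-SVP in the gas phase.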